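The chain of `CO[C:5](=[CH2:3])/[CH:7]=[CH:9]/C` runs C3, C5, C7, C9: C3 is a methylene end, C5 bears a methoxy group, C7 bears a hydrogen, and C9 bears a hydrogen and a methyl group. In `CCOC(=O)[C:1]#[CH:2]` the carbon C1 bears the ethyl ester group, and C2 is the alkyne carbon with a hydrogen. The reaction as drawn is `CO[C:5](=[CH2:3])/[CH:7]=[CH:9]/C.CCOC(=O)[C:1]#[CH:2]>>CCOC(=O)[C:1]1=[CH:2][C@H:9](C)[CH:7]=[C:5](OC)[CH2:3]1`. The step drawn here, read from left to right, is a Diels-Alder reaction with an alkyne as the dienophile. Turning an acyl group about its bond to the alkyne carbon can give more than one saddle point, and only one of them is given here, so its barrier is not shown to be the lowest; in a check of twelve reactions of ester and ketone alkynes (b3lyp-d3bj with def2-svp, three starts each, one group turned) two or three were found, the next about as high as the lowest on ten.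

Two bonds form, C3-C1 and C9-C2. C5-C7 rises to a double bond, while C3-C5 and C7-C9 each drop to a single bond. The triple bond C1-C2 becomes a double bond. The drawn product has a ring of six atoms, running C1, C2, C9, C7, C5, C3. C1 keeps the ester group, C5 keeps the methoxy group, and C9 is a stereocentre as drawn.

The forecaster reasoned that the ester group would make the alkyne a good partner for an electron-rich diene. The methoxy and methyl groups were thought to be donors that would suit such a partner and keep the barrier down. The forecaster judged that C3 joining C1 and C9 joining C2 was the less favoured orientation. That orientation should sit above the alternative in energy. For the reaction energy, the forecaster reasoned that two new sigma bonds would replace one alkyne pi component and one diene pi bond. An alkyne should release more energy here than an alkene would.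

Numbers now need a common footing: unless the sentence names something else, read every energy as electronic energy at ωB97M-V/def2-TZVP on geometries from B3LYP-D3(BJ)/def2-SVP in the gas phase and every barrier as measured from the separated molecules. At the transition state the reacting atoms form a ring of six atoms. The calculation assigns this saddle point a barrier of 20.0 kcal/mol above the separated molecules, in electronic energy at ωB97M-V/def2-TZVP//B3LYP-D3(BJ)/def2-SVP in the gas phase. The blind forecast of 22.0 kcal/mol for the barrier in electronic energy above the separated molecules at ωB97M-V/def2-TZVP//B3LYP-D3(BJ)/def2-SVP in the gas phase came out 2.0 kcal/mol too high, which counts as a hit.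

The same saddle point can be quoted in other kinds of energy. Zero-point energy comes in next, and the saddle point then has a barrier of 21.0 kcal/mol above the separated molecules, in electronic energy with zero-point energy at ωB97M-V/def2-TZVP//B3LYP-D3(BJ)/def2-SVP in the gas phase. The enthalpy of activation is the enthalpy difference between the saddle point and the separated molecules, which adds zero-point energy, thermal energy and the pressure-volume term to the electronic energy. For this kind of energy the step shows a barrier of 20.5 kcal/mol above the separated molecules, in enthalpy at ωB97M-V/def2-TZVP//B3LYP-D3(BJ)/def2-SVP in the gas phase. Free energy is the next kind to consider, and the harmonic treatment gives a barrier of 34.2 kcal/mol above the separated molecules, in free energy (harmonic, 1 atm) at ωB97M-V/def2-TZVP//B3LYP-D3(BJ)/def2-SVP in the gas phase. The low modes can be handled differently, and the treatment after Grimme gives a barrier of 35.1 kcal/mol above the separated molecules, in free energy (low modes after Grimme, 1 atm) at ωB97M-V/def2-TZVP//B3LYP-D3(BJ)/def2-SVP in the gas phase. The standard state remains as the last choice. On the molar scale the harmonic treatment gives a barrier of 32.3 kcal/mol above the separated molecules, in free energy (harmonic, 1 M) at ωB97M-V/def2-TZVP//B3LYP-D3(BJ)/def2-SVP in the gas phase. At that standard state the treatment after Grimme gives a barrier of 33.3 kcal/mol above the separated molecules, in free energy (low modes after Grimme, 1 M) at ωB97M-V/def2-TZVP//B3LYP-D3(BJ)/def2-SVP in the gas phase.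

The step leads to the ring as drawn. The path ends with a reaction energy that comes to -61.8 kcal/mol between the minima at the two ends of the path, in electronic energy at ωB97M-V/def2-TZVP//B3LYP-D3(BJ)/def2-SVP in the gas phase. The geometry method gives a reaction energy that comes to -62.6 kcal/mol between the minima at the two ends of the path, in electronic energy at B3LYP-D3(BJ)/def2-SVP in the gas phase. The two sides show a reaction energy that comes to -69.5 kcal/mol between the separate, relaxed molecules of the two sides, in electronic energy at ωB97M-V/def2-TZVP//B3LYP-D3(BJ)/def2-SVP in the gas phase. The blind forecast of -47.0 kcal/mol for the reaction energy in electronic energy between the separate, relaxed molecules of the two sides at ωB97M-V/def2-TZVP//B3LYP-D3(BJ)/def2-SVP in the gas phase came out 22.5 kcal/mol too high.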